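`CC(=O)[N-:1][N+:4](C)=[CH2:6].CN(C)[CH:3]=[CH2:2]`

An acetyl group sits on N1 of `CC(=O)[N-:1][N+:4](C)=[CH2:6]`, and N1 carries the formal minus charge. Right next to it stands N4, which holds a methyl group, the formal plus charge and a double bond to the methylene end C6. So the reacting stretch of this partner is three atoms long: N1, N4, C6. The other partner is `CN(C)[CH:3]=[CH2:2]`: a dimethylamino group sits on C3, and C3 is double-bonded to C2, a methylene end with no substituent. Here the reacting stretch is two atoms long, C3 and C2, so the two partners can close a ring between them.

The step as drawn: `CC(=O)[N-:1][N+:4](C)=[CH2:6].CN(C)[CH:3]=[CH2:2]>>CC(=O)[N:1]1[N:4](C)[CH2:6][CH2:2][C@@H:3]1N(C)C`.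

Which end meets which? The labels say it directly: C6 joins C2, and N1 joins C3. The new bond C6-C2 forms between the two methylene carbons. The new bond N1-C3 forms between the acetyl-bearing nitrogen and the carbon with the dimethylamino group. C6-N4 drops to a single bond, and C2-C3 drops to a single bond. The acetyl group stays on N1, the methyl group stays on N4, and the nitrogen-nitrogen bond stays in place. No hydrogen changes place and no atom leaves. In the drawn product the ring has five members, two nitrogens side by side and three carbons. Both formal charges are gone in `CC(=O)[N:1]1[C@@H:3](N(C)C)[CH2:2][CH2:6][N:4]1C`. C3 ends up bound to two nitrogens, and its four neighbours are all different, so C3 is a stereocentre as drawn. The transition state of this step is endo.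

Each number in a solvent rests on single points at the gas-phase geometries, in electronic energy at B3LYP-D3(BJ)/def2-SVP, and is set against the gas phase; the barrier is counted from the complex of the two partners; up to 0.5 kcal/mol counts as about the same.

The calculation gives this step a barrier of 4.8 kcal/mol in the gas phase.

For acetonitrile, the conductor-like model lowers the barrier by 1.8 kcal/mol; SMD lowers it by 1.4 kcal/mol.

For toluene, the conductor-like model lowers the barrier by 0.8 kcal/mol; SMD lowers it by 0.7 kcal/mol.

In the conductor-like model the barrier comes out 1.0 kcal/mol lower in acetonitrile than in toluene.

The charges are IAO charges.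

The labelled atoms are the two nitrogens N1 and N4, the methylene carbons C6 and C2, and C3, the carbon with the dimethylamino group; at them C6-C2 and N1-C3 form, C6-N4 drops to a single bond, and C2-C3 drops to a single bond.

At the transition state the labelled atoms bear 0.19 e less charge, signs aside, than at the reactant end of the path.

Of every 100 steps computed alike whose labelled atoms bear over 0.10 e less charge, signs aside, at the transition state, acetonitrile in the conductor-like model lowers the barrier in 31, leaves it about the same in 36 and raises it in 33: this step is one of the 31 with the lower barrier; in SMD acetonitrile lowers this step's barrier.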